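How high is the barrier of this step, and how much does the number depend on the level of theory?

Take the bonds that have to change in `F[C:3]Cl.Clc1ccc([SiH3:8])cc1>>F[C@@H:3](Cl)[SiH2:8]c1ccc(Cl)cc1`: C3-Si8 and C3-H8 form, and Si8-H8 breaks. Read the structures atom by atom. On the left, C3 carries fluorine and chlorine and nothing else, while Si8 carries three hydrogens, H8 among them, and a benzene ring with chlorine para to silicon. On the right, C3 carries fluorine, chlorine, Si8 and the former H8, and Si8 keeps two hydrogens and the ring.

As drawn, from left to right, this step is an insertion of a singlet carbene into the Si-H bond of a hydrosilane.

The saddle point and the minima on both sides were optimised at B3LYP-D3(BJ)/def2-SVP, and each other level here is a single point on those geometries. So there are two questions to put. How high does the saddle point stand above the complex of the two partners? And how much does that number differ from one level to the next?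

For all that comes, unless the sentence names something else, read every energy as electronic energy at B3LYP-D3(BJ)/def2-SVP in the gas phase and every barrier as measured from the complex of the two partners. At the level of the optimisation, the calculation gives an 8.0 kcal/mol barrier at B3LYP-D3(BJ)/def2-SVP in the gas phase, in electronic energy, above the complex of the two partners. The two ends of the path are separated by a -65.4 kcal/mol reaction energy at B3LYP-D3(BJ)/def2-SVP in the gas phase, in electronic energy, between the minima at the two ends of the path.

Now keep the functional and change the basis set. On the same geometries the calculation yields a 7.1 kcal/mol barrier at B3LYP-D3(BJ)/def2-TZVP//B3LYP-D3(BJ)/def2-SVP in the gas phase, in electronic energy, above the complex of the two partners. For the two ends of the path it yields a -64.3 kcal/mol reaction energy at B3LYP-D3(BJ)/def2-TZVP//B3LYP-D3(BJ)/def2-SVP in the gas phase, in electronic energy, between the minima at the two ends of the path. With B3LYP-D3(BJ)/def2-SVP as the reference, B3LYP-D3(BJ)/def2-TZVP//B3LYP-D3(BJ)/def2-SVP moves the barrier, counted from the complex of the two partners, by no more than 0.9 kcal/mol, in electronic energy in the gas phase: the two values count as about the same.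

The remaining level differs from the optimisation level in both functional and basis set. On those same geometries the calculation comes to an 8.2 kcal/mol barrier at M06-2X/6-31G(d)//B3LYP-D3(BJ)/def2-SVP in the gas phase, in electronic energy, above the complex of the two partners. Between the two ends of the path stands a -67.1 kcal/mol reaction energy at M06-2X/6-31G(d)//B3LYP-D3(BJ)/def2-SVP in the gas phase, in electronic energy, between the minima at the two ends of the path. With B3LYP-D3(BJ)/def2-SVP as the reference, M06-2X/6-31G(d)//B3LYP-D3(BJ)/def2-SVP moves the barrier, counted from the complex of the two partners, by no more than 0.2 kcal/mol, in electronic energy in the gas phase: the two values count as about the same.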